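As drawn, the reactant `[H]/N=[CH:9]/[O:7][NH:1]C(=C)C` carries three things around the nitrogen-oxygen link. N1 bears one hydrogen and an isopropenyl group, and it is joined to O7. O7 in turn is joined to C9, a carbon that holds one hydrogen and a double bond to an imine nitrogen. In the product `[H]/N=[CH:9]/[N@H+:1](C(=C)C)[O-:7]` the same carbon sits on N1, which now has four substituents and a formal positive charge, while O7 keeps only its link to N1 and a formal negative charge. Two bonds change: N1-C9 forms and C9-O7 breaks. The link between N1 and O7 is kept, so the reacting atoms N1, O7 and C9 make up a ring of three atoms at the transition state.

From the structures alone, the forecaster reasoned that the lone pair on N1 must reach C9 before O7 can let the carbon go. It therefore expected the new bond to nitrogen to change ahead of the bond to oxygen, and it expected the path to run in two stages through one saddle point. The forecaster judged that separating charge in a neutral molecule would place the product well above the reactant, so that the transition state should come late. A small ring combined with charge separation should, in the forecaster's view, make the barrier high.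

Two conventions are needed for following the path. On the energies, unless something else is named, an energy here is an electronic energy at B3LYP-D3(BJ)/def2-SVP in the gas phase, and a barrier is counted from the minimum at the reactant end of the path. On the electronic descriptors, the charges are IAO charges and the bond orders are of Wiberg's kind, in the IAO basis.

The place to start is the reactant end of the stretch, where the question is how the migrating carbon stands relative to its two partners: at 2% of the stretch of the path in which the bonds change the electronic energy at B3LYP-D3(BJ)/def2-SVP in the gas phase is 12.2 kcal/mol above the minimum at the reactant end of the path, with N1-C9 at 2.34 Å (bond order 0.02), C9-O7 at 1.37 Å (0.99).

What to watch from there is the pair of distances from C9, one to nitrogen and one to oxygen, and where on this stretch the energy reaches its top. As for that location, the transition state lies at 74% of the stretch of the path in which the bonds change. The three-atom ring at that point can be described through both contacts of C9: at 74% of the stretch of the path in which the bonds change the electronic energy at B3LYP-D3(BJ)/def2-SVP in the gas phase is 50.3 kcal/mol above the minimum at the reactant end of the path, with N1-C9 at 1.57 Å (bond order 0.66), C9-O7 at 1.64 Å (0.53). On the position of the saddle point: the blind forecast that the transition state would be late holds: judged by how far the bond changes have come, the transition state is late.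

The next question is how the two bond changes are spread over the stretch. For the bond to nitrogen, N1-C9 reaches half of its change at 63% of the stretch of the path in which the bonds change; for the bond to oxygen, C9-O7 reaches half of its change at 69% of that stretch. On the sequence: the blind forecast that N1-C9 would change before C9-O7 along the path has the numbers leaning for it: they put N1-C9 ahead, though not by enough on every measure for a firm call. On the shape of the path: the forecast that the path would run in two stages does not hold: the path has a single stage.

What remains is the height of the climb. For this shift the calculation gives a barrier in electronic energy above the minimum at the reactant end of the path at B3LYP-D3(BJ)/def2-SVP in the gas phase that comes to 50.3 kcal/mol. A single-point energy on the same geometries gives a barrier in electronic energy above the minimum at the reactant end of the path at ωB97M-V/def2-TZVP//B3LYP-D3(BJ)/def2-SVP in the gas phase that comes to 47.6 kcal/mol. On the height: the blind forecast of 45.0 kcal/mol for the barrier in electronic energy above the minimum at the reactant end of the path at B3LYP-D3(BJ)/def2-SVP in the gas phase was 5.3 kcal/mol too low.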